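Question: follow the cycloaddition of the azide `CC(C)N=[N+]=[N-]` to the bromoalkyne `CC#CBr` along its path and say where the transition state lies, how the two new bonds change, and how high the barrier is.

Answer. Begin at the reactant end, where every bond is still as drawn. The azide, with labels `CC(C)[N:5]=[N+:4]=[N-:6]`, is a chain of three nitrogen atoms. N5 carries the isopropyl group, N4 is the central atom with the formal positive charge, and N6 is the terminal atom with the formal negative charge. The alkyne, with labels `C[C:1]#[C:2]Br`, has a triple bond between C1, which carries the methyl group, and C2, which carries the bromine atom. The product is `CC(C)[n:5]1[n:4][n:6][c:2](Br)[c:1]1C`, a ring of five atoms in which N5 is joined to C1 and N6 to C2. Two bonds form: N5-C1 is a new bond and N6-C2 is a new bond. The isopropyl group and the methyl group end up on neighbouring ring atoms, and the bromine atom stands next to N6.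

Three things are open. Where on the path does the transition state lie? How do the two new bonds stand relative to each other there? What does the climb cost?

Two conventions come before any number. For the bonds, charges are IAO charges and bond orders are Wiberg bond orders in the IAO basis. For the energies, the level is B3LYP-D3(BJ)/def2-SVP in the gas phase and the energies are given in electronic energy, unless something else is named; a barrier is counted from the complex of the two partners.

Now the position of the saddle point. According to the calculation, the transition state lies at 28% of the stretch of the path in which the bonds change, and judged by how far the bond changes have come, the transition state is early. As for the two new bonds, N5-C1 and N6-C2 are about equally far along at the transition state. On the shape of the whole change, along the path the bonds change in one stage.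

The cost of the climb comes next. The path's own value is a barrier in electronic energy above the complex of the two partners at B3LYP-D3(BJ)/def2-SVP in the gas phase that comes to 21.4 kcal/mol. A single-point energy on the same geometries gives a barrier in electronic energy above the complex of the two partners at ωB97M-V/def2-TZVP//B3LYP-D3(BJ)/def2-SVP in the gas phase that comes to 24.9 kcal/mol.

Beyond the saddle point the thing to look at is the pair of contacts between nitrogen and carbon, their lengths and their bond orders. In the computed path, at 49% of the stretch of the path in which the bonds change the electronic energy at B3LYP-D3(BJ)/def2-SVP in the gas phase is 13.8 kcal/mol above the complex of the two partners, with N5-C1 at 2.01 Å (bond order 0.53), N6-C2 at 1.93 Å (0.60). Each bond also has a marker of its own for its progress: N5-C1 reaches half of its change at 57% of the stretch of the path in which the bonds change, and N6-C2 reaches half of its change at 54% of that stretch.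

What remains is the product end, where the ring is closed and the same two bonds can be read once again beside the energy. There, at 100% of the stretch of the path in which the bonds change the electronic energy at B3LYP-D3(BJ)/def2-SVP in the gas phase is 51.9 kcal/mol below the complex of the two partners, with N5-C1 at 1.45 Å (bond order 1.18), N6-C2 at 1.38 Å (1.30).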